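Student: When someone quotes "the barrier" for this rearrangement, which number do they mean?

Tutor: Start with the drawing, `C/[CH:1]=[CH:5]/[CH2:2][O:7]/[CH:6]=[CH:8]/C1OCCO1>>C[C@H:1]([CH:5]=[CH2:2])[C@@H:8](C1OCCO1)[CH:6]=[O:7]`. An ether oxygen, O7, links an allyl part (C2, C5, C1) to a vinyl part (C6, C8). C1 carries a methyl group, and C8 carries a dioxolane ring, a cyclic acetal of five atoms. In the step C8-C1 forms and O7-C2 breaks. C6-O7 rises to a double bond, which is the aldehyde of the product, and C2-C5 rises to a double bond as well. C8-C6 drops to a single bond, and C5-C1 drops to a single bond. At the saddle point the reacting atoms form a ring of six atoms in a boat shape.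

From the structures alone, the forecaster reasoned that the new carbonyl group should pay for the bonds given up. It expected the methyl group next to the acetal in the product to take back part of that release. For the climb, the forecaster thought a boat would cost more than a chair. It also expected the groups on both termini to add to the cost, and it thought that the alkyl group on C1 could give a little back.

Now a convention is needed: the level is ωB97M-V/def2-TZVP//B3LYP-D3(BJ)/def2-SVP in the gas phase and the energies are given in electronic energy, unless something else is named; a barrier is counted from the reactant at its lowest located minimum. For the saddle point the calculation finds a barrier of 36.6 kcal/mol in electronic energy above the reactant at its lowest located minimum at ωB97M-V/def2-TZVP//B3LYP-D3(BJ)/def2-SVP in the gas phase. On the height of the climb, the blind forecast of 33.0 kcal/mol for the barrier in electronic energy above the reactant at its lowest located minimum at ωB97M-V/def2-TZVP//B3LYP-D3(BJ)/def2-SVP in the gas phase came out 3.6 kcal/mol too low. The blind forecast of -19.0 kcal/mol for the reaction energy in electronic energy between the separate, relaxed molecules of the two sides at ωB97M-V/def2-TZVP//B3LYP-D3(BJ)/def2-SVP in the gas phase came out 3.5 kcal/mol too low.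

That is one number among several for the same saddle point. With vibrations at rest included, there is a barrier of 34.7 kcal/mol in electronic energy with zero-point energy above the reactant at its lowest located minimum at ωB97M-V/def2-TZVP//B3LYP-D3(BJ)/def2-SVP in the gas phase. Next comes a barrier of 34.4 kcal/mol in enthalpy above the reactant at its lowest located minimum at ωB97M-V/def2-TZVP//B3LYP-D3(BJ)/def2-SVP in the gas phase. The free energy of activation is the difference in free energy between the saddle point and the reactant, and it is the quantity that enters a rate constant. Here it appears as a barrier of 35.6 kcal/mol in free energy (harmonic, 1 atm) above the reactant at its lowest located minimum at ωB97M-V/def2-TZVP//B3LYP-D3(BJ)/def2-SVP in the gas phase. Treating the soft vibrations differently yields a barrier of 35.3 kcal/mol in free energy (low modes after Grimme, 1 atm) above the reactant at its lowest located minimum at ωB97M-V/def2-TZVP//B3LYP-D3(BJ)/def2-SVP in the gas phase.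

Then the method can be changed: with the saddle point and the minima on both sides kept as optimised at B3LYP-D3(BJ)/def2-SVP, the barrier in electronic energy above the reactant at its lowest located minimum in the gas phase comes to 30.0 kcal/mol at B3LYP-D3(BJ)/def2-SVP, 28.3 kcal/mol at B3LYP-D3(BJ)/def2-TZVP, 37.6 kcal/mol at M06-2X/6-311+G(d,p), 39.4 kcal/mol at M06-2X/6-31G(d) and 36.6 kcal/mol at ωB97M-V/def2-TZVP. Against the level of the geometry, set against B3LYP-D3(BJ)/def2-SVP, M06-2X/6-311+G(d,p)//B3LYP-D3(BJ)/def2-SVP raises the barrier, counted from the reactant at its lowest located minimum, by 7.6 kcal/mol, both in electronic energy in the gas phase. Finally the surroundings: going from the gas phase to the SMD (solvation model based on density) continuum model of acetonitrile at B3LYP-D3(BJ)/def2-SVP, in electronic energy, lowers the barrier, counted from the reactant at its lowest located minimum, by 1.4 kcal/mol, and going from the gas phase to the SMD (solvation model based on density) continuum model of toluene at B3LYP-D3(BJ)/def2-SVP, in electronic energy, moves the barrier, counted from the reactant at its lowest located minimum, by 0.5 kcal/mol, which counts as about the same.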